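In `COC(=O)[C@]1(OC(C)=O)C[C@:7]2(C)[N:3]=[CH:5][C@H:1]1[N:6]=[N:9]2>>COC(=O)[C@]1(OC(C)=O)C[C:7](C)=[N:3][CH:5]=[CH:1]1.[N:6]#[N:9]`, which bonds have to be made and broken, and what barrier does the step have?

Two bonds have to break, C7-N9 and N6-C1, and the bonds to be made arise between atoms already joined: C7-N3 rises to a double bond, and C1-C5 rises to a double bond. As drawn, from left to right, this step is a retro-Diels-Alder loss of dinitrogen from the bicyclic adduct of an azine and an alkene.

Look at the reactant as a bicycle with C7 and C1 as its bridgeheads. Three two-atom bridges run between them. One is N3 and C5, joined by a double bond, with N3 on C7 and C5 on C1. One is N9 and N6, also joined by a double bond, with N9 on C7 and N6 on C1. The third is a methylene carbon on C7 and a quaternary carbon on C1. Any two of these bridges make a six-membered ring with the bridgeheads. C7 bears a methyl group and C1 bears one hydrogen. The quaternary carbon bears a methyl ester and an acetoxy group.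

As the two bonds break, N9-N6 rises to a triple bond and that pair of atoms leaves as dinitrogen, while C5-N3 drops to a single bond. The product has one six-membered ring, made up of C7, N3, C5, C1, the quaternary carbon and the methylene carbon. C7 now has as neighbours the methyl group, the methylene carbon and N3. C1 now has its hydrogen, C5 and the quaternary carbon.

Counted from the reactant at its lowest located minimum: electronic energies, gas phase, geometries from B3LYP-D3(BJ)/def2-SVP throughout. +3.4 kcal/mol: by so much this step's barrier moves from B3LYP-D3(BJ)/def2-SVP, 8.0 kcal/mol, to ωB97M-V/def2-TZVP, 11.4 kcal/mol. The 376 steps of its class computed alike show +3.3 kcal/mol in the median for that change, eight of ten between +2.8 kcal/mol and +3.8 kcal/mol: this step lies inside that span. For a next step computed alike expect the barrier at ωB97M-V/def2-TZVP within 0.5 kcal/mol of its barrier at B3LYP-D3(BJ)/def2-SVP plus the class's median: the sum lay that near in eight of ten or more of the steps counted. Left as it stands, this step's 8.0 kcal/mol at B3LYP-D3(BJ)/def2-SVP lies 3.4 kcal/mol from its barrier at ωB97M-V/def2-TZVP; once the median is added the distance is 0.1 kcal/mol (the sum: 11.3 kcal/mol): within the allowance. The 376 steps counted include this step.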